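The bonds to be made and broken are read from the labelled atoms of `C[C:4]#[N+:3][N-:2]/[C:8](C)=[N:6]/c1cc(F)cc(F)c1>>C[c:4]1[n:3][n:2][c:8](C)[n:6]1-c1cc(F)cc(F)c1`. As drawn, from left to right, this step is a ring closure of an N-imidoyl nitrile imine to a 4H-1,2,4-triazole. One bond forms, C4-N6, and the drawing breaks none. C4-N3 goes from a triple bond to a double bond, C8-N6 drops to a single bond, and N2-C8 rises to a double bond. The reactant is an open chain with two formal charges on neighbouring nitrogens: plus on N3, minus on N2. C4, at one end of the chain, carries a methyl group and its triple bond to N3. N3 is joined to N2 by a single bond, and N2 to C8 by another. C8 carries another methyl group and its double bond to N6. N6, at the other end of the chain, carries a phenyl ring with two fluorine atoms, each meta to the carbon that is bonded to N6. In the product, C4-N6 closes a five-membered ring of two carbons and three nitrogens: C4, N3, N2, C8 and N6. N6 now has three single bonds, to C4, to C8 and to the phenyl ring, and stands between the two carbons that bear the methyl groups. The product carries no formal charges.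

A solvent model enters by single points alone, on the geometries optimised in the gas phase; barriers are heights above the reactant at its lowest located minimum; all barriers rest on electronic energies from B3LYP-D3(BJ)/def2-SVP. This step has a barrier of 5.4 kcal/mol in the gas phase and one of 6.3 kcal/mol in a conductor-like polarizable continuum model of acetonitrile; that makes a shift of +0.9 kcal/mol. With 44 steps of this class counted, this change of medium moves the barrier by +0.9 kcal/mol in the median; +0.3 kcal/mol to +1.4 kcal/mol covers eight of ten steps; this step, itself counted, lies within that span. For a further step that belongs to this class, the barrier in the gas phase plus 0.9 kcal/mol serves as the estimate of the one in the conductor-like model of acetonitrile; that estimate has a margin of 0.6 kcal/mol, the farthest that the span runs from its median; the margin is on the shift alone, not on how true the continuum model is; the margin of this class is larger than half of its median shift (0.6 kcal/mol against 0.9 kcal/mol): in eight of ten counted steps the barrier shifts the same way, by +0.3 kcal/mol at one end and +1.4 kcal/mol at the other. For the step at hand, 5.4 kcal/mol plus 0.9 kcal/mol gives 6.3 kcal/mol, the very value computed in the conductor-like model of acetonitrile, to the tenth; had nothing been added, 0.9 kcal/mol would lie between the two.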